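`c1c[c:5]c(nc1C)N(C[CH:9]=[CH2:8])C(=O)c1cc(-c2ncccn2)ccn1`

Bonds to watch: C9-C5 and C8-C9, in `c1c[c:5]c(nc1C)N(C[CH:9]=[CH2:8])C(=O)c1cc(-c2ncccn2)ccn1>>c1cc(cc(C(N2c3nc(C)cc[c:5]3[C@H:9](C2)[CH2:8])=O)n1)-c1ncccn1`. C9-C5 forms, and nothing breaks as drawn. C8-C9 falls to a single bond. As drawn, the step is a closure of a five-membered ring by an aryl radical onto an allyl group.

Now the surroundings. C5 is a carbon of the methylpyridine ring, drawn with an open valence, and its neighbour in the ring carries the amide nitrogen. That nitrogen also carries the allyl group, whose inner carbon is C9 and whose terminal methylene is C8. The amide carbonyl links the nitrogen to a second pyridine ring, and this ring bears a pyrimidine ring. The product has a new five-membered ring fused to the methylpyridine ring, and the open valence now sits on C8, a methylene hanging off that new ring.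

What is open: how far apart are C9 and C5 at the saddle, and how far has C8-C9 stretched there? The allyl double bond has C8-C9 of length 1.32 Å at the reactant end. The calculation puts the two ring-closing carbons at a C9-C5 distance of 2.30 Å at the saddle, next to a C8-C9 distance of 1.35 Å at the saddle point. The closed ring has C9-C5 at 1.51 Å at the product end and a C8-C9 distance of 1.48 Å at the path's product end.

How high does the barrier lie, and where does the step land? For the energies, barriers start from the minimum on the reactant side, as gas-phase free energy (298 K and 1 atm, low modes after Grimme). OrbMol v2 (a neural network potential) supplied both energies and geometries. The closure comes with a 2.6 kcal/mol barrier. The step as a whole comes out at a reaction energy of -34.1 kcal/mol, between the two end minima. The path was traced from one initial conformer. The potential mimics ωB97M-V with def2-TZVPD.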